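`[H]/[N:4]=[C:2]([CH:8]=O)/[CH:5]=[CH:7]\N`

A: C8-C7 forms and C2-C8 breaks. In `[H]/[N:4]=[C:2]([CH:8]=O)/[CH:5]=[CH:7]\N` the formyl carbon C8 sits on the imine carbon C2; in `N[CH:7]([CH:8]=O)[CH:5]=[C:2]=[NH:4]` it sits on C7, the carbon that bears the amino group.

B: So the formyl group leaves one end of the C2, C5, C7 chain and arrives at the other end. What becomes of the chain itself?

A: C5-C7 drops to a single bond and C2-C5 rises to a double bond. C2 keeps its double bond to N4, so the product carries a cumulated unit from C5 through C2 to N4.

B: And the saddle point?

A: There C2, C5, C7 and C8 form a ring of four reacting atoms, while N4 stays outside that ring.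

B: Where do the geometries come from?

A: The saddle point and the minima on both sides were optimised at B3LYP-D3(BJ)/def2-SVP. Every other level is a single point on those structures.

B: Then state your convention.

A: Gladly: unless something else is named, an energy here is an electronic energy at B3LYP-D3(BJ)/def2-SVP in the gas phase, and a barrier is counted from the minimum at the reactant end of the path.

B: How high is the barrier at the level of the geometries, and what do the other levels give?

A: For the migration of the formyl group, keeping the structures of the saddle point and of the minima on both sides as B3LYP-D3(BJ)/def2-SVP gave them, the barrier in electronic energy above the minimum at the reactant end of the path in the gas phase is 76.6 kcal/mol at B3LYP-D3(BJ)/def2-SVP, 76.8 kcal/mol at B3LYP/def2-SVP, 73.4 kcal/mol at M06-2X/def2-TZVP and 75.5 kcal/mol at ωB97M-V/def2-TZVP.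

B: What of the reaction energy, taken in the same order of levels?

A: The geometry's own level yields a 21.3 kcal/mol reaction energy in electronic energy between the minima at the two ends of the path at B3LYP-D3(BJ)/def2-SVP in the gas phase. With the dispersion term left out, the calculation finds a 20.9 kcal/mol reaction energy in electronic energy between the minima at the two ends of the path at B3LYP/def2-SVP//B3LYP-D3(BJ)/def2-SVP in the gas phase. Next comes a 14.2 kcal/mol reaction energy in electronic energy between the minima at the two ends of the path at M06-2X/def2-TZVP//B3LYP-D3(BJ)/def2-SVP in the gas phase. The remaining single point has a 14.7 kcal/mol reaction energy in electronic energy between the minima at the two ends of the path at ωB97M-V/def2-TZVP//B3LYP-D3(BJ)/def2-SVP in the gas phase.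

B: Now the shifts of the barrier. What does the dispersion term do by itself?

A: At B3LYP-D3(BJ)/def2-SVP, in electronic energy, the D3(BJ) dispersion term moves the barrier, counted from the minimum at the reactant end of the path, by 0.2 kcal/mol, which counts as about the same.

B: And the two levels with the other basis set?

A: Set against B3LYP-D3(BJ)/def2-SVP, M06-2X/def2-TZVP//B3LYP-D3(BJ)/def2-SVP lowers the barrier, counted from the minimum at the reactant end of the path, by 3.2 kcal/mol, both in electronic energy in the gas phase.

B: And the remaining one?

A: Set against B3LYP-D3(BJ)/def2-SVP, ωB97M-V/def2-TZVP//B3LYP-D3(BJ)/def2-SVP lowers the barrier, counted from the minimum at the reactant end of the path, by 1.1 kcal/mol, both in electronic energy in the gas phase.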